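`COC(=O)[C:3](S(C)(=O)=O)=[N+:6]=[N-:4].CC(=O)[C:9]#[CH:5]`

Two groups share C3, the carbon of the diazo unit, a methyl ester and a methylsulfonyl group, while the alkyne partner has an acetyl group on C9 and a hydrogen on C5, as the drawing shows: `COC(=O)[C:3](S(C)(=O)=O)=[N+:6]=[N-:4].CC(=O)[C:9]#[CH:5]>>COC(=O)[C@:3]1(S(C)(=O)=O)[N:6]=[N:4][C:9](C(C)=O)=[CH:5]1`. The step drawn here, read from left to right, is a 1,3-dipolar cycloaddition of a diazo compound to an alkyne. On the left stands `COC(=O)[C:3](=[N+:6]=[N-:4])S(C)(=O)=O`, a diazo compound with a chain of two nitrogens: N6 is bonded to C3 and N4 sits at the outer end. N6 has a formal plus charge and N4 a formal minus charge. Beside it stands `[CH:5]#[C:9]C(C)=O`, a terminal alkyne in which a triple bond joins C5 and C9. On the right stands `COC(=O)[C@@:3]1(S(C)(=O)=O)[CH:5]=[C:9](C(C)=O)[N:4]=[N:6]1`, a molecule with a five-membered ring made of C3, N6, N4, C9 and C5. The product holds every atom of the two starting molecules. Two bonds are new on that side. C3-C5 forms between the substituted carbon of the diazo compound and the hydrogen-bearing end of the alkyne. N4-C9 forms between the outer nitrogen and the alkyne carbon that bears the acetyl group. The double bond C3-N6 drops to a single bond. C5-C9, a triple bond on the left, is a double bond in the ring. N6 and N4 are joined by a double bond in the ring, and neither has a formal charge there. C3 has four different neighbours in the product: the ester carbon, sulfur, N6 and C5.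

Reaction energies are differences between the separate, relaxed molecules of the two sides; one set of geometries, optimised at B3LYP-D3(BJ)/def2-SVP, serves both levels; all energies are electronic energies in the gas phase. This step's reaction energy reads -45.8 kcal/mol at M06-2X/def2-TZVP and -50.4 kcal/mol at ωB97M-V/def2-TZVP: a shift of -4.6 kcal/mol. For this class (479 counted steps), the median shift is -5.3 kcal/mol, with eight of ten between -6.2 kcal/mol and -4.4 kcal/mol; this step, one of those counted, lies inside that span. On a further step of the class, its reaction energy at M06-2X/def2-TZVP less 5.3 kcal/mol stands for the one at ωB97M-V/def2-TZVP, with a margin of 0.9 kcal/mol (how far that span reaches from its median); what the margin covers is the shift's spread among the counted steps, not the error of either level. Worked on this step, -45.8 kcal/mol less 5.3 kcal/mol makes -51.1 kcal/mol; the value computed at ωB97M-V/def2-TZVP is -50.4 kcal/mol; the difference, 0.7 kcal/mol, is inside the margin.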